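A: Here is the step as drawn: `C/[C:5]([CH3:4])=[C:8](\C)[CH-:7][N+:10]#[C:1]c1ccc(Br)cc1>>C[C:5](=[CH2:4])/[C:8](C)=[CH:7]\[N:10]=[CH:1]\c1ccc(Br)cc1`. On the left, C1 carries a bromophenyl ring and is triply bonded to N10, which bears the positive charge. C7, next to N10, bears the negative charge and one hydrogen.

B: And on the other side of C7?

A: C8, which carries a methyl group and is double-bonded to C5. C5 carries two methyl groups, and one of them, C4, holds H4.

B: What has to change between the two sides?

A: H4-C1 forms and H4-C4 breaks. C4-C5 rises to a double bond, C5-C8 drops to a single bond, C8-C7 rises to a double bond, and C1-N10 drops to a double bond.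

A: The step drawn here, read from left to right, is a [1,6] shift of hydrogen from a methyl group, cis to the dipole on the far carbon of the vinyl group, to the nitrile carbon of a C-vinyl nitrile ylide, giving a 2-azatriene.

B: How high is the saddle point between these two structures? How does that number respond to a change of level? Does a surrounding solvent move it? And where does the product lie against the reactant?

A: Unless something else is named, an energy here is an electronic energy at ωB97M-V/def2-TZVP on geometries from B3LYP-D3(BJ)/def2-SVP in the gas phase and a barrier is counted from the reactant at its lowest located minimum. For this step the calculation gives a barrier of 14.7 kcal/mol in electronic energy above the reactant at its lowest located minimum at ωB97M-V/def2-TZVP//B3LYP-D3(BJ)/def2-SVP in the gas phase.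

B: What do other levels give on the same structures?

A: The barrier in electronic energy above the reactant at its lowest located minimum in the gas phase, always with the saddle point and the minima on both sides as optimised at B3LYP-D3(BJ)/def2-SVP, comes to 11.5 kcal/mol at B3LYP-D3(BJ)/def2-SVP, 11.6 kcal/mol at B3LYP-D3(BJ)/6-31G(d), 12.9 kcal/mol at B3LYP-D3(BJ)/def2-TZVP, 11.3 kcal/mol at PBE0-D3(BJ)/def2-TZVP and 14.7 kcal/mol at ωB97M-V/def2-TZVP.

B: Take them one at a time, against the level of the geometries.

A: In the first comparison, with B3LYP-D3(BJ)/def2-SVP as the reference, B3LYP-D3(BJ)/6-31G(d)//B3LYP-D3(BJ)/def2-SVP moves the barrier, counted from the reactant at its lowest located minimum, by no more than 0.1 kcal/mol, in electronic energy in the gas phase: the two values count as about the same. In the second, with B3LYP-D3(BJ)/def2-SVP as the reference, B3LYP-D3(BJ)/def2-TZVP//B3LYP-D3(BJ)/def2-SVP gives a barrier, counted from the reactant at its lowest located minimum, that is 1.4 kcal/mol higher, in electronic energy in the gas phase.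

B: And the third?

A: Here, with B3LYP-D3(BJ)/def2-SVP as the reference, PBE0-D3(BJ)/def2-TZVP//B3LYP-D3(BJ)/def2-SVP moves the barrier, counted from the reactant at its lowest located minimum, by no more than 0.2 kcal/mol, in electronic energy in the gas phase: the two values count as about the same.

B: Now the continuum models, one solvent at a time.

A: Taking the first solvent, the barrier, counted from the reactant at its lowest located minimum, rises by 1.2 kcal/mol on the way from the gas phase into a conductor-like polarizable continuum model of acetonitrile, at B3LYP-D3(BJ)/def2-SVP, in electronic energy. With its second model, the barrier, counted from the reactant at its lowest located minimum, rises by 1.9 kcal/mol on the way from the gas phase into the SMD (solvation model based on density) continuum model of acetonitrile, at B3LYP-D3(BJ)/def2-SVP, in electronic energy.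

B: And the other solvent?

A: In its first model, the barrier, counted from the reactant at its lowest located minimum, moves by 0.6 kcal/mol on the way from the gas phase into a conductor-like polarizable continuum model of toluene, at B3LYP-D3(BJ)/def2-SVP, in electronic energy: the two values count as about the same. With its second model, the barrier, counted from the reactant at its lowest located minimum, rises by 1.2 kcal/mol on the way from the gas phase into the SMD (solvation model based on density) continuum model of toluene, at B3LYP-D3(BJ)/def2-SVP, in electronic energy.

B: Where does the step lead?

A: The step has a -26.9 kcal/mol reaction energy in electronic energy between the minima at the two ends of the path at ωB97M-V/def2-TZVP//B3LYP-D3(BJ)/def2-SVP in the gas phase. The path shows a -22.0 kcal/mol reaction energy in electronic energy between the minima at the two ends of the path at B3LYP-D3(BJ)/def2-SVP in the gas phase.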